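The forecaster could see the drawn structures, the list of bonds that change, and the level and medium of the calculation. It could see no energy, no distance and no bond order. That is the position of anyone who sketches this step on the back of an envelope, and it is worth going through what the drawing offers.

The starting material is `CC(C)CN(N)C#N`, an isobutyl group hanging on a nitrogen that also carries a cyano group and an amino group. With labels it reads `C[CH:2](C)[CH2:4][N:9](C#N)[NH2:8]`. In the step, H8 leaves the amino nitrogen N8 and ends up on the branched carbon C2. So N8-H8 breaks, C2-H8 forms, and C2-C4 breaks. What comes off is propane, `CCC`. What stays is `[H]/[N:8]=[N+:9](/[CH2-:4])C#N`, drawn with a nitrogen-nitrogen double bond, a positive charge on N9 and a negative charge on the methylene carbon C4.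

The forecaster reasoned that everything in this drawing spoke for a costly step. It thought the negative carbon C4 would get only weak support from the neighbouring nitrogen and its cyano group. It argued that the bond from nitrogen to hydrogen should be hard to break, and that the carbon-carbon bond should be an ordinary alkyl bond with nothing to help it open. The forecaster pictured H8, N8, N9, C4 and C2 as a tight loop that would be an uncomfortable way to hand over a hydrogen. From the cost of making such products the forecaster concluded that the transition state would look like them. The carbon-carbon bond was expected to be largely gone at that point, and the hydrogen was expected to sit mostly on C2 with its old bond to nitrogen clearly stretched.

Now to the optimised structures, starting with the geometry. The carbon-carbon bond begins with a C2-C4 distance of 1.53 Å at the reactant end of the path. At the top of the path the calculation finds a C2-C4 distance of 2.56 Å at the transition state. On that separation, the forecast of 2.20 Å for C2-C4 came out 0.36 Å too short.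

The hydrogen comes next. In the starting material the amino group shows an N8-H8 distance of 1.02 Å at the reactant end of the path, and the saddle point has an N8-H8 distance of 1.26 Å at the transition state. The forecast of 1.35 Å for N8-H8 came out 0.09 Å too long, which counts as a hit. On the other side of the same hydrogen, the saddle point geometry has a C2-H8 distance of 1.44 Å, against a C2-H8 distance of 1.10 Å at the product end of the path.

Distances say where the atoms are; bond orders say how much bonding is left. A word on definitions: charges are IAO charges and bond orders are Wiberg bond orders in the IAO basis, at B3LYP-D3(BJ)/def2-SVP. For the two bonds that break, the bond order of C2-C4 at the transition state, 0.33, is smaller than that of N8-H8, 0.51. The new bond to carbon has reached a C2-H8 bond order of 0.41 at the transition state. The guess that the hydrogen would sit mostly on C2 does not hold: its bond order to N8 is still the larger. Turned into progress, C2-C4 has made 66% of its change in bond order, while N8-H8 has made 45% of its change in bond order. For the bond being made, C2-H8 has made 44% of its change in bond order. Across the set, the three forming and breaking bonds have made 52% of their change in bond order on average. As for where on the path the saddle point lies, the blind forecast that the transition state would be late does not hold: the saddle point is central.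

That leaves the price of the step. The convention for the energies: unless something else is named, an energy here is an electronic energy at ωB97M-V/def2-TZVP on geometries from B3LYP-D3(BJ)/def2-SVP in the gas phase, and a barrier is counted from the minimum at the reactant end of the path. The far end of the path lies at a 55.8 kcal/mol reaction energy in electronic energy between the minima at the two ends of the path at ωB97M-V/def2-TZVP//B3LYP-D3(BJ)/def2-SVP in the gas phase. For the climb itself, the level used for the geometries gives a barrier of 85.0 kcal/mol in electronic energy above the minimum at the reactant end of the path at B3LYP-D3(BJ)/def2-SVP in the gas phase. A second functional yields a barrier of 91.9 kcal/mol in electronic energy above the minimum at the reactant end of the path at M06-2X/def2-TZVP//B3LYP-D3(BJ)/def2-SVP in the gas phase. The reference value of this account is a barrier of 92.6 kcal/mol in electronic energy above the minimum at the reactant end of the path at ωB97M-V/def2-TZVP//B3LYP-D3(BJ)/def2-SVP in the gas phase. Set against it, the blind forecast of 66.0 kcal/mol for the barrier in electronic energy above the minimum at the reactant end of the path at ωB97M-V/def2-TZVP//B3LYP-D3(BJ)/def2-SVP in the gas phase came out 26.6 kcal/mol too low.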